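Here is the drawing: `COC(=O)[N-:2]/[N+:4](C)=[N:3]/C.Br[C:9]#[CH:8]>>COC(=O)[N:2]1[N:4](C)[N:3](C)[C:9](Br)=[CH:8]1`. I go through the reacting atoms one at a time. N2 bears the formal negative charge and the ester group. N4 bears the formal positive charge and a methyl group. N3 bears a methyl group too, and it is double-bonded to N4. C9 bears the bromine. C8 bears a hydrogen.

Now the changes. N3-C9 forms. N2-C8 forms. N3-N4 drops to a single bond. The triple bond of the alkyne ends up as a double bond. The product holds a five-membered ring.

The step drawn here, read from left to right, is a 1,3-dipolar cycloaddition of an azimine to an alkyne.

I have one forecast to test. The forecaster reasoned that an azimine was a relatively unstabilized dipole. It reasoned that bending the dipole toward the alkyne should need only a modest distortion. The forecaster inferred its barrier from that. It expected an exothermic step because one alkyne pi bond and the dipole pi system would become two new nitrogen-carbon sigma bonds, leaving a ring double bond. It expected lone-pair repulsion among the three adjacent ring nitrogens to offset part of that. It expected lost conjugation between N2 and the ester group to offset part of it as well, but it was mistaken to call that conjugation lost, as N2 gives up its formal charge yet stays conjugated with the carbonyl.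

Now I need one convention for every energy. Unless something else is named, an energy here is an electronic energy at ωB97M-V/def2-TZVP on geometries from B3LYP-D3(BJ)/def2-SVP in the gas phase, and a barrier is counted from the separated molecules. The calculation gives a 10.7 kcal/mol barrier in electronic energy above the separated molecules at ωB97M-V/def2-TZVP//B3LYP-D3(BJ)/def2-SVP in the gas phase. On the barrier: the blind forecast of 17.0 kcal/mol for the barrier in electronic energy above the separated molecules at ωB97M-V/def2-TZVP//B3LYP-D3(BJ)/def2-SVP in the gas phase lies 6.3 kcal/mol over the calculated value.

I move on from the bare energy, one kind at a time. With vibrations at rest I count an 11.6 kcal/mol barrier in electronic energy with zero-point energy above the separated molecules at ωB97M-V/def2-TZVP//B3LYP-D3(BJ)/def2-SVP in the gas phase. Next I write down an 11.0 kcal/mol barrier in enthalpy above the separated molecules at ωB97M-V/def2-TZVP//B3LYP-D3(BJ)/def2-SVP in the gas phase. Then I reach a 23.2 kcal/mol barrier in free energy (harmonic, 1 atm) above the separated molecules at ωB97M-V/def2-TZVP//B3LYP-D3(BJ)/def2-SVP in the gas phase.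

The low modes need a word. The treatment after Grimme places each vibration's entropy between that of a harmonic oscillator and that of a free rotor, the softer the vibration the closer to the rotor, while zero-point energy and enthalpy stay harmonic. That treatment yields a 23.5 kcal/mol barrier in free energy (low modes after Grimme, 1 atm) above the separated molecules at ωB97M-V/def2-TZVP//B3LYP-D3(BJ)/def2-SVP in the gas phase. I switch the standard state and note a 21.3 kcal/mol barrier in free energy (harmonic, 1 M) above the separated molecules at ωB97M-V/def2-TZVP//B3LYP-D3(BJ)/def2-SVP in the gas phase. I bring the low modes back in and arrive at a 21.6 kcal/mol barrier in free energy (low modes after Grimme, 1 M) above the separated molecules at ωB97M-V/def2-TZVP//B3LYP-D3(BJ)/def2-SVP in the gas phase.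

I hold the geometries fixed and change the method. Keeping the structures of the saddle point and of the minima on both sides as B3LYP-D3(BJ)/def2-SVP gave them, the barrier in electronic energy above the separated molecules in the gas phase is 5.6 kcal/mol at B3LYP-D3(BJ)/def2-SVP, 7.3 kcal/mol at M06-2X/6-31G(d), 11.7 kcal/mol at M06-2X/def2-TZVP and 10.7 kcal/mol at ωB97M-V/def2-TZVP. One comparison: set against B3LYP-D3(BJ)/def2-SVP, M06-2X/6-31G(d)//B3LYP-D3(BJ)/def2-SVP raises the barrier, counted from the separated molecules, by 1.7 kcal/mol, both in electronic energy in the gas phase. A second comparison: set against B3LYP-D3(BJ)/def2-SVP, M06-2X/def2-TZVP//B3LYP-D3(BJ)/def2-SVP raises the barrier, counted from the separated molecules, by 6.1 kcal/mol, both in electronic energy in the gas phase.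

Continuum solvent comes last, and I take one medium at a time. Going from the gas phase to a conductor-like polarizable continuum model of toluene at B3LYP-D3(BJ)/def2-SVP, in electronic energy, raises the barrier, counted from the separated molecules, by 2.6 kcal/mol. With the other model, going from the gas phase to the SMD (solvation model based on density) continuum model of toluene at B3LYP-D3(BJ)/def2-SVP, in electronic energy, moves the barrier, counted from the separated molecules, by 0.8 kcal/mol, which counts as about the same. I turn to the second medium. Going from the gas phase to a conductor-like polarizable continuum model of acetonitrile at B3LYP-D3(BJ)/def2-SVP, in electronic energy, raises the barrier, counted from the separated molecules, by 4.7 kcal/mol. Its other model completes the set: going from the gas phase to the SMD (solvation model based on density) continuum model of acetonitrile at B3LYP-D3(BJ)/def2-SVP, in electronic energy, raises the barrier, counted from the separated molecules, by 2.9 kcal/mol.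

Where does the step lead?

The path ends with a reaction energy in electronic energy between the minima at the two ends of the path at ωB97M-V/def2-TZVP//B3LYP-D3(BJ)/def2-SVP in the gas phase that comes to -51.8 kcal/mol. The geometry's own level gives a reaction energy in electronic energy between the minima at the two ends of the path at B3LYP-D3(BJ)/def2-SVP in the gas phase that comes to -50.7 kcal/mol. I close on a reaction energy in electronic energy between the separate, relaxed molecules of the two sides at ωB97M-V/def2-TZVP//B3LYP-D3(BJ)/def2-SVP in the gas phase that comes to -66.9 kcal/mol. The blind forecast of -48.0 kcal/mol for the reaction energy in electronic energy between the separate, relaxed molecules of the two sides at ωB97M-V/def2-TZVP//B3LYP-D3(BJ)/def2-SVP in the gas phase lies 18.9 kcal/mol over the calculated value.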